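Notes to self on one step: `[CH2:4]=[CH:6][CH:2]=[O:9].CO[C:7]1=[CH:1]CCCC1>>CO[C@@:7]12CCCC[C@@H:1]1[CH2:4][CH:6]=[CH:2][O:9]2`.

The forecaster's first thought on seeing the structures was that the open-chain molecule would act as a four-atom diene with oxygen at one end, and that the ring double bond would be the other component. The forecaster reasoned that the carbonyl unit was electron-poor and the ring double bond electron-rich, and it reasoned that electrons would flow from the ring into the four-atom unit. It reasoned that C1 would attack C4 while O9 would close onto C7. The forecaster expected this polarity to make the step uneven between the two new bonds. The forecaster expected C4-C1 to be well on its way at the transition state, and it expected O9-C7 to trail because the methoxy group on C7 would stabilise positive charge there and get in the oxygen's way. The forecaster judged that a cost in entropy and the substitution at C7 would push the barrier up while the good electronic match would pull it down. The forecaster argued that one bond would be substantially formed and the other barely begun, and it concluded that the transition state would be central overall.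

That is the forecast. Now the step as drawn.

The step drawn here, read from left to right, is a hetero-Diels-Alder reaction of a heterodiene with an alkene.

The ring that holds the reacting double bond sits under the diene's two inner atoms, and the group on that ring's reacting carbon points away from them.

Partner A is `[CH2:4]=[CH:6][CH:2]=[O:9]`, which bears C2, C4, C6 and O9, and partner B is `CO[C:7]1=[CH:1]CCCC1`, which bears C1 and C7. C4 is the terminal methylene carbon of the chain, and O9 is the carbonyl oxygen on C2. C7 carries the methoxy group and C1 carries one hydrogen, and both sit in a six-membered ring. The product is `CO[C@@:7]12CCCC[C@@H:1]1[CH2:4][CH:6]=[CH:2][O:9]2`. Two new bonds form, C4-C1 and O9-C7. C6-C2 rises to a double bond. C4-C6 drops to a single bond, C2-O9 drops to a single bond and C1-C7 drops to a single bond. The new ring runs through O9, C2, C6, C4, C1 and C7, so it holds six atoms, and it shares C1 and C7 with the old carbon ring.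

How long are the two forming bonds at the saddle point? The optimised structure has C4-C1 measuring 2.02 Å at the transition state. The forecast of 2.10 Å for C4-C1 proved 0.08 Å too long, which counts as a hit. The oxygen side of the ring has O9-C7 measuring 2.40 Å. The forecast of 2.65 Å for O9-C7 proved 0.25 Å too long. For scale, the new ring ends up with C4-C1 measuring 1.54 Å at the product end of the path and O9-C7 measuring 1.43 Å.

What does it cost to reach that geometry? Energies next: unless the sentence names something else, read every energy as free energy (low modes after Grimme, 1 M) at ωB97M-V/def2-TZVP on geometries from B3LYP-D3(BJ)/def2-SVP in the gas phase and every barrier as measured from the complex of the two partners. Distorting the two molecules is one part of the account, and the interaction between them is the other. The electronic distortion energy of partner A at B3LYP-D3(BJ)/def2-SVP in the gas phase, 17.9 kcal/mol, and that of partner B, 18.0 kcal/mol, are about the same. The 17.9 kcal/mol of electronic energy to distort partner A, the 18.0 kcal/mol of electronic energy to distort partner B and the electronic interaction energy of -23.8 kcal/mol between them add up to the barrier of 12.1 kcal/mol in electronic energy above the separated molecules at B3LYP-D3(BJ)/def2-SVP in the gas phase. Now the climb from the complex, which is the number to remember for this step. In the calculation the step comes out with a 22.1 kcal/mol barrier above the complex of the two partners, in free energy (low modes after Grimme, 1 M) at ωB97M-V/def2-TZVP//B3LYP-D3(BJ)/def2-SVP in the gas phase. The blind forecast of 25.0 kcal/mol for the barrier in free energy (low modes after Grimme, 1 M) above the complex of the two partners at ωB97M-V/def2-TZVP//B3LYP-D3(BJ)/def2-SVP in the gas phase proved 2.9 kcal/mol too high. Past the saddle point, the path as a whole carries a -29.4 kcal/mol reaction energy between the minima at the two ends of the path, in free energy (low modes after Grimme, 1 M) at ωB97M-V/def2-TZVP//B3LYP-D3(BJ)/def2-SVP in the gas phase.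

Where do the electrons sit on the way up? Orbitals come in here, one from each molecule: the HOMO of partner B at -5.7 eV at B3LYP-D3(BJ)/def2-SVP and the LUMO of partner A at -2.1 eV at B3LYP-D3(BJ)/def2-SVP. The gap from the HOMO of partner A to the LUMO of partner B at B3LYP-D3(BJ)/def2-SVP, 8.0 eV, is larger than the gap from the HOMO of partner B to the LUMO of partner A at B3LYP-D3(BJ)/def2-SVP, 3.7 eV. For the atoms, a note on terms: by bond order is meant the Wiberg bond order in the IAO basis, by charge the IAO charge, at B3LYP-D3(BJ)/def2-SVP. Partner A has taken up 0.32 e of charge at the transition state. At the oxygen end the two values are O9 with a charge of -0.40 e at the reactant end of the path and O9 with a charge of -0.51 e at the transition state. On the methoxy-bearing carbon the pair is C7 with a charge of 0.19 e at the reactant end of the path and C7 with a charge of 0.31 e at the transition state.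

How far has each bond come at the saddle point? The two new bonds show a bond order of 0.50 for C4-C1 and a bond order of 0.15 for O9-C7. Inside the chain the values are a bond order of 1.34 for C6-C2, a bond order of 1.37 for C4-C6 and a bond order of 1.55 for C2-O9. The old ring double bond stands at a bond order of 1.35 for C1-C7. Progress along the way to the product is worth writing down bond by bond. C4-C1 has covered 50% of the way to its product bond order. O9-C7 has covered 17% of the way to its product bond order. The path runs in one stage. Along the path C4-C1 changes before O9-C7. The calculation also assigns a synchronicity of 0.50 at the transition state. The two forming bonds have made 33% of their change in bond order on average at the transition state. The blind forecast that the transition state would be central does not hold: the transition state is early.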